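Which bonds change in this step, and what does the climb cost? Here is the step you asked about: `CCCCSC[C@H](NC(C)=O)[C:5](CCl)=[O:4].[IrH+:6]<-1<-2<-3<-45(<-[NH:7](C)CC[O:3]5)<-[c]5([c]4([c]3([c]2(C)[c-]51C)C)C)C>>CCCCSC[C@H](NC(C)=O)[C@@H:5](CCl)[OH:4].[Ir+:6]1<-2<-3<-4<-5([O:3]CC[N:7]1C)<-[c]1(C)[c]2([c-]5(C)[c]3([c]41C)C)C`

As drawn, C5-H6 and O4-H7 form while Ir6-H6 and N7-H7 break. The change drawn is a transfer of two hydrogens, one from iridium and one from nitrogen, to a carbonyl group. The ligands of Ir6 at the start include pentamethylcyclopentadienyl and an amino alkoxide. The energies and geometries are those of OrbMol v2, which is a neural network potential. Look first at the metal: N7 carries a methyl group and a carbon chain that runs to O3, completing a five-membered ring through Ir6. Now look at the partner: the ketone carbon C5 bears O4, a chloromethyl group and a stereocentre carrying an acetamide nitrogen and a butylthio methyl chain. The charges drawn on the metal and on its ring cancel, and the complex is neutral. This is one step of the cycle, from a complex treated as formed. The two molecules lie together as one complex at the start and at the end.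

The forecaster had the drawing, the kind of step, the method and a note on the starting form, and no number. The forecaster reasoned that the methyl-laden ring and the anionic oxygen arm both pushed electron density onto iridium, which made H6 strongly hydridic. It took H7 on N7 to be acidic enough to hold O4 in a hydrogen bond, and so pictured a pre-organised start in which the ketone stayed off the metal and received both hydrogens from outside its coordination sphere. The chloromethyl group beside C5 was judged to withdraw electron density and make C5 a strong electrophile, while the amide chain added some hydrogen bonding and some bulk. Hydride transfer was thought to lead, with the proton lagging a little in one concerted step, and the little reorganisation needed pointed to a small barrier. The forecaster also judged that an activated carbonyl gave an early saddle point, with the hydride still far from C5 and only a little way off Ir6. For the energy change, it weighed the stronger alcohol framework against a product metal left electron-poor, helped only in part by nitrogen and oxygen donation and by the new alcohol, and it judged the balance moderately downhill.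

Here is what the calculation found. The hydride still bridges metal and carbon at the saddle point, nearer to carbon, while the proton is on the move. In the starting form Ir6-H6 is 1.60 Å, at the top of the barrier 2.01 Å, and on Ir6-H6 at the saddle the forecaster offered 1.68 Å, which is 0.33 Å too short. At the top of the barrier C5-H6 is 1.19 Å, in the final form 1.10 Å; on C5-H6 at the transition state the forecaster offered 1.60 Å, which is 0.41 Å too long. N7-H7 goes from 1.02 Å in the starting form to 1.12 Å at the top of the barrier. In the final form O4-H7 measures 0.98 Å. The saddle-point length of O4-H7 is left out, as the method fixes it less well. O4-C5 is 1.21 Å in the starting form, 1.33 Å at the top of the barrier and 1.41 Å in the final form. Ir6-N7 moves from 2.16 Å through 2.10 Å at the top of the barrier to 1.96 Å. Ir6-O3 runs from 2.08 Å in the starting form to 2.00 Å at the top of the barrier and to 1.97 Å in the final form. The angle Ir6-H6-C5 measures 152° at the top of the barrier, and the angle N7-H7-O4 measures 170° at the top of the barrier.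

OrbMol v2 was fitted to ωB97M-V/def2-TZVPD; a small network taught at this level on similar steps corrected its electronic energies. Turn now to the cost of the climb. The measure is gas-phase electronic energy, from the first minimum. The step has a barrier that comes to 10.6 kcal/mol. One conformer and arrangement of the partners was followed, and a lower one may exist. On the barrier the forecaster named 8.0 kcal/mol, which is 2.6 kcal/mol too low. Zero-point energy is not part of the electronic energies, and a hydrogen moves in this step. The end lies 1.2 kcal/mol below the start, and it faces a return barrier of 11.8 kcal/mol. The forecast of -6.0 kcal/mol for the end minus the start turned out 4.8 kcal/mol too low.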